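The forecaster had the structures, the bonds that change, the level, the medium and the question before it, and it had no number of the calculation. The step in view is `Fc1cc(F)cc([C@H:1]([CH:3]=[CH2:4])[O:7][C:5](C(Cl)(Cl)Cl)=[NH:6])c1>>Fc1cc(F)cc(/[CH:1]=[CH:3]/[CH2:4][NH:6][C:5](C(Cl)(Cl)Cl)=[O:7])c1`. The step drawn here, read from left to right, is a [3,3]-sigmatropic rearrangement of an allylic imidate to an amide (the Overman type).

The drawing can be read directly. N6-C4 forms and O7-C1 breaks. C3-C4 drops to a single bond and C1-C3 rises to a double bond. C5-O7 rises to a double bond and N6-C5 drops to a single bond. These six atoms run as a chain from C4 through C3, C1, O7 and C5 to N6. C1 carries a phenyl ring with two fluorine atoms, both meta to C1, and C5 carries the trichloromethyl group.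

The forecaster reasoned that the aryl group on C1 would stabilise partial positive character at that carbon as the carbon-oxygen bond stretched. It reasoned that the aryl group would also begin to conjugate with the new double bond. It argued that these effects would lower the barrier relative to a simple alkyl case. The forecaster expected the two fluorines to pull electron density inductively and to offset that benefit slightly. It concluded that the reduction in the barrier would be modest. It pictured a somewhat dissociative transition state. The carbon-oxygen bond should be clearly stretched there, and the forming nitrogen-carbon bond should still be long. It assumed a balanced reorganization of the heavy atoms, and it concluded that the transition state would be central.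

The account now turns to the energies. Barriers are counted from the reactant at its lowest located minimum; unless something else is named they are given in free energy (low modes after Grimme, 1 M), in the gas phase, at ωB97M-V/def2-TZVP//B3LYP-D3(BJ)/def2-SVP. Across the whole step the calculation assigns a -18.6 kcal/mol reaction energy in free energy (low modes after Grimme, 1 M) between the separate, relaxed molecules of the two sides at ωB97M-V/def2-TZVP//B3LYP-D3(BJ)/def2-SVP in the gas phase. For the climb itself, keeping the structures of the saddle point and of the minima on both sides as B3LYP-D3(BJ)/def2-SVP gave them, the barrier in free energy (low modes after Grimme, 1 M) above the reactant at its lowest located minimum in the gas phase is 26.1 kcal/mol at B3LYP-D3(BJ)/def2-SVP, 27.7 kcal/mol at B3LYP/6-31G(d), 35.4 kcal/mol at M06-2X/6-31G(d), 29.1 kcal/mol at PBE0-D3(BJ)/def2-TZVP and 33.2 kcal/mol at ωB97M-V/def2-TZVP. The blind forecast of 24.0 kcal/mol for the barrier in free energy (low modes after Grimme, 1 M) above the reactant at its lowest located minimum at ωB97M-V/def2-TZVP//B3LYP-D3(BJ)/def2-SVP in the gas phase came out 9.2 kcal/mol too low.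

The saddle point carries a single imaginary frequency of 309i cm-1. The reacting atoms form a ring of six atoms there, in the chair form. On the oxygen side, the reactant has O7-C1 measuring 1.44 Å at the reactant end of the path, and the saddle point has O7-C1 measuring 2.00 Å at the transition state. The forecast of 2.30 Å for O7-C1 came out 0.30 Å too long. On the nitrogen side, the new bond shows N6-C4 measuring 1.45 Å at the product end of the path, and the saddle point shows N6-C4 measuring 2.37 Å at the transition state. The forecast of 2.20 Å for N6-C4 came out 0.17 Å too short.

Lengths leave open how far each bond has changed in electronic terms. Here by bond order is meant the Wiberg bond order in the IAO basis, by charge the IAO charge, at B3LYP-D3(BJ)/def2-SVP. The path runs in one stage, and along the path O7-C1 changes before N6-C4. The saddle point shows a bond order of 0.21 for N6-C4 at the transition state and a bond order of 0.35 for O7-C1. The same point has a bond order of 1.36 for C5-O7 and a bond order of 1.32 for C1-C3. It also has a bond order of 1.61 for N6-C5 and a bond order of 1.61 for C3-C4. In terms of progress, N6-C4 stands at 21% of its change in bond order, and O7-C1 stands at 61% of its change in bond order. The two forming and breaking bonds have made 41% of their change in bond order on average. The blind forecast that the transition state would be central holds: this is a central transition state.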